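`[CH2:9]=[CH:6][CH:2]=[CH2:7].CC(C)[CH:8]=[O:3]`

Both reactions start from the same aldehyde, `CC(C)[CH:8]=[O:3]`, with its isopropyl group on C8, and both take it across the ends of a four-carbon diene chain in the same way. Two bonds form: C9-C8 joins the aldehyde carbon to one end of the chain, and C7-O3 joins the aldehyde oxygen to the other end. Along the way C9-C6 drops to a single bond, C2-C7 drops to a single bond, C8-O3 drops to a single bond, and C6-C2 rises to a double bond. At the transition state the reacting atoms form a ring of six atoms, endo in both reactions.

The one change lies in the diene. The hydrogen member uses `[CH2:9]=[CH:6][CH:2]=[CH2:7]`. The chloro member uses `[CH2:9]=[CH:6]/[CH:2]=[CH:7]/Cl`, with a chlorine in place of a hydrogen on C7. That group stands directly on a reacting atom, the carbon that gains the bond to O3. In the product `CC(C)[C@@H:8]1[CH2:9][CH:6]=[CH:2][C@H:7](Cl)[O:3]1` the chlorine sits on the ring carbon bonded to O3, while in `CC(C)[C@H]1CC=CCO1` that carbon is a plain methylene.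

What does the chlorine do to the barrier? What happens to the bond forming at the substituted carbon, and what happens at the other end of the chain? How evenly do the two new bonds form, and where does the step end?

For the energies, barriers are counted from the separated molecules; unless something else is named they are given in electronic energy, in the gas phase, at ωB97M-V/def2-TZVP//B3LYP-D3(BJ)/def2-SVP. In the calculation, going from the hydrogen member to the chloro member lowers the barrier in electronic energy above the separated molecules at ωB97M-V/def2-TZVP//B3LYP-D3(BJ)/def2-SVP in the gas phase by 1.2 kcal/mol, from 26.6 kcal/mol to 25.4 kcal/mol.

Now to the transition state of each member, starting at the carbon that carries the chlorine, where C7-O3 forms. In the optimised structures, C7-O3 at the transition state of the hydrogen member, 2.01 Å, is shorter than that bond at the transition state of the chloro member, 2.06 Å. Next comes the unsubstituted end of the chain, where C9-C8 forms. There, C9-C8 at the transition state of the chloro member, 1.99 Å, is shorter than that bond at the transition state of the hydrogen member, 2.06 Å.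

How far have the two bonds come? For this question, the bond orders are of Wiberg's kind, in the IAO basis, at B3LYP-D3(BJ)/def2-SVP. Computed for both reactions, the mean share of their change in bond order that the two forming bonds have made at the transition state of the hydrogen member, 42%, and that at the transition state of the chloro member, 41%, are about the same. Within the chloro member, C9-C8 is further along than C7-O3 at the transition state of the chloro member. On how evenly the two bonds change, the synchronicity at the transition state of the hydrogen member, 0.90, is larger than that at the transition state of the chloro member, 0.77. Along the path, the transition state is central in both members.

As for where the step ends, in the calculation the reaction energy in electronic energy between the separate, relaxed molecules of the two sides at ωB97M-V/def2-TZVP//B3LYP-D3(BJ)/def2-SVP in the gas phase for the hydrogen member, -26.7 kcal/mol, is higher than that for the chloro member, -28.7 kcal/mol.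

Does the C9-C8 distance at the transition state go along with the barrier in this pair?

In this pair the lower barrier in electronic energy above the separated molecules at ωB97M-V/def2-TZVP//B3LYP-D3(BJ)/def2-SVP in the gas phase goes with the shorter C9-C8 distance at the transition state.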